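In `Clc1ccccc1[N:6]=[N+:4]=[N-:7].C[C:9]([N+](=O)[O-])=[CH2:2]>>C[C@:9]1([N+](=O)[O-])[N:6](c2ccccc2Cl)[N:4]=[N:7][CH2:2]1`, the bonds that have to be made are N6-C9 and N7-C2. As drawn, from left to right, this step is a 1,3-dipolar cycloaddition of an azide to an alkene. The azide `[N-:7]=[N+:4]=[N:6]c1ccccc1Cl` supplies a chain of three nitrogens: N6 carries the benzene ring, whose chlorine stands ortho to the azide group; N4 is the central atom, with a formal positive charge; and N7 is the terminal atom, with a formal negative charge. The alkene `[CH2:2]=[C:9](C)[N+](=O)[O-]` supplies the double bond C9-C2. Its substituted end, C9, bears a methyl group and a nitro group, and C2 is a methylene end. The pairing as drawn is specific: the aryl-bearing N6 meets the substituted carbon, and the terminal N7 meets the methylene end. No link between two atoms is drawn as lost outright. N6-N4 drops to a single bond, and C9-C2 drops to a single bond. The two molecules of the left side appear on the right as the single molecule `C[C@@:9]1([N+](=O)[O-])[CH2:2][N:7]=[N:4][N:6]1c1ccccc1Cl`, which contains a five-membered ring of three nitrogens and two carbons. The formal charges of the azide chain are gone from N4 and N7, both of which are neutral as drawn. The aryl ring on N6 and the nitro group on C9 now stand on neighbouring ring atoms. C9 has four different groups on it in the product, and the drawing gives that centre one configuration. For both reaction energies the reactant side's energy is taken off the product side's: a difference between the separate, relaxed molecules of the two sides; throughout this class two molecules become one; the geometries, the harmonic frequencies and the energies all come from one level, B3LYP-D3(BJ)/def2-SVP in the gas phase; 298.15 K, every species an ideal gas at 1 atm. The correction of this step is +17.9 kcal/mol: its reaction energy is -27.9 kcal/mol in electronic energy and -10.0 kcal/mol in free energy. The entropy term alone comes to +15.3 kcal/mol: the product is one molecule where two moved and turned freely, and that motion is now vibration; zero-point energy and thermal enthalpy make up the other +2.6 kcal/mol of the correction. Leaving the class aside and counting all 22,021 computed steps in which two molecules become one, none larger than 28 non-hydrogen atoms, the corrections have their median at +18.1 kcal/mol; +16.1 kcal/mol to +19.7 kcal/mol holds four in five; where no class is known, add 18.1 kcal/mol to the electronic reaction energy and keep a margin of 2.0 kcal/mol. That count is mostly of cycloadditions, though, and a whole class of any kind can lie outside its margin, often at about 15 kcal/mol. In this one class 636 steps are counted: median correction +17.5 kcal/mol, four fifths of them between +16.6 kcal/mol and +18.5 kcal/mol; the step told here stands inside that range. The finer rule puts the reaction energy in free energy of a further step of the class at its electronic reaction energy plus 17.5 kcal/mol, margin 1.0 kcal/mol, as far as that range reaches from the median; such a margin covers the correction alone and says nothing of how accurate either reaction energy is. On this step, by the count of molecules alone, -27.9 kcal/mol plus 18.1 kcal/mol gives -9.8 kcal/mol, 0.2 kcal/mol from the computed -10.0 kcal/mol: inside the count's margin of 2.0 kcal/mol. The class's rule on this step: -27.9 kcal/mol plus 17.5 kcal/mol gives -10.4 kcal/mol, 0.4 kcal/mol from the computed -10.0 kcal/mol, inside the class's margin of 1.0 kcal/mol; of the two the rule by the count of molecules lands nearer.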